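`COC(=O)C[S:1]C.CC(C)[C:5](=[O:8])[O:7][OH:3]`

Start with the drawing. The sulfur S1 carries a methyl group and a methylene that leads straight to the carbonyl of a methyl ester. In the other molecule, C5 carries an isopropyl group, a double bond to O8 and a single bond to O7. O7 is tied to O3, and O3 holds H3.

`COC(=O)C[S:1]C.CC(C)[C:5](=[O:8])[O:7][OH:3]>>COC(=O)C[S@:1](C)=[O:3].CC(C)[C:5]([OH:8])=[O:7]`

As drawn, from left to right, this step is an oxidation of a sulfide or thiophene at sulfur by a peracid.

Reading the two sides against each other, S1-O3 forms and H3-O8 forms, while O3-H3 and O3-O7 break. On the acid side, C5-O8 drops to a single bond and O7-C5 rises to a double bond. All of this belongs to the same step.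

The saddle point and the minima on both sides were optimised at B3LYP-D3(BJ)/def2-SVP. Every other level here is a single-point energy on those geometries. As someone who plans reactions from numbers like these, I want to see the level next to each barrier. How high is the barrier at the level that found the saddle point? How far does that figure differ at the other levels?

Barriers are counted from the separated molecules; unless something else is named they are given in electronic energy, in the gas phase, at B3LYP-D3(BJ)/def2-SVP.

The shifts come first, with the levels taken by their names. Keeping the functional name and changing the basis set, in electronic energy in the gas phase, the change from B3LYP-D3(BJ)/def2-SVP to B3LYP-D3(BJ)/def2-TZVP//B3LYP-D3(BJ)/def2-SVP raises the barrier, counted from the separated molecules, by 2.2 kcal/mol. The next name in that family has a basis set of its own, and in electronic energy in the gas phase, the change from B3LYP-D3(BJ)/def2-SVP to B3LYP/6-31G(d)//B3LYP-D3(BJ)/def2-SVP raises the barrier, counted from the separated molecules, by 7.9 kcal/mol (this shift includes the effect of dropping the dispersion correction).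

The remaining three levels carry other functional names. The first of them shares its basis set with the level of the geometry, and in electronic energy in the gas phase, the change from B3LYP-D3(BJ)/def2-SVP to ωB97X-D/def2-SVP//B3LYP-D3(BJ)/def2-SVP raises the barrier, counted from the separated molecules, by 11.3 kcal/mol. The second keeps that functional name with another basis set, and in electronic energy in the gas phase, the change from B3LYP-D3(BJ)/def2-SVP to ωB97X-D/6-311+G(d,p)//B3LYP-D3(BJ)/def2-SVP raises the barrier, counted from the separated molecules, by 10.6 kcal/mol. The third has a functional name of its own, and in electronic energy in the gas phase, the change from B3LYP-D3(BJ)/def2-SVP to ωB97M-V/def2-TZVP//B3LYP-D3(BJ)/def2-SVP raises the barrier, counted from the separated molecules, by 12.6 kcal/mol.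

Now the barriers themselves, in the same sequence. The starting figure for this sulfur oxidation is a 2.2 kcal/mol barrier in electronic energy above the separated molecules at B3LYP-D3(BJ)/def2-SVP in the gas phase. Next stands a 4.4 kcal/mol barrier in electronic energy above the separated molecules at B3LYP-D3(BJ)/def2-TZVP//B3LYP-D3(BJ)/def2-SVP in the gas phase, and then comes a 10.0 kcal/mol barrier in electronic energy above the separated molecules at B3LYP/6-31G(d)//B3LYP-D3(BJ)/def2-SVP in the gas phase. The other three names bring a 13.5 kcal/mol barrier in electronic energy above the separated molecules at ωB97X-D/def2-SVP//B3LYP-D3(BJ)/def2-SVP in the gas phase and a 12.8 kcal/mol barrier in electronic energy above the separated molecules at ωB97X-D/6-311+G(d,p)//B3LYP-D3(BJ)/def2-SVP in the gas phase. The sequence closes with a 14.8 kcal/mol barrier in electronic energy above the separated molecules at ωB97M-V/def2-TZVP//B3LYP-D3(BJ)/def2-SVP in the gas phase.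

What about the two ends of the step, the sulfoxide and acid against the starting pair? The starting figure here is a -30.4 kcal/mol reaction energy in electronic energy between the separate, relaxed molecules of the two sides at B3LYP-D3(BJ)/def2-SVP in the gas phase. Next stand a -43.3 kcal/mol reaction energy in electronic energy between the separate, relaxed molecules of the two sides at B3LYP-D3(BJ)/def2-TZVP//B3LYP-D3(BJ)/def2-SVP in the gas phase and a -28.4 kcal/mol reaction energy in electronic energy between the separate, relaxed molecules of the two sides at B3LYP/6-31G(d)//B3LYP-D3(BJ)/def2-SVP in the gas phase. Then come a -30.3 kcal/mol reaction energy in electronic energy between the separate, relaxed molecules of the two sides at ωB97X-D/def2-SVP//B3LYP-D3(BJ)/def2-SVP in the gas phase and a -32.6 kcal/mol reaction energy in electronic energy between the separate, relaxed molecules of the two sides at ωB97X-D/6-311+G(d,p)//B3LYP-D3(BJ)/def2-SVP in the gas phase. The sequence closes with a -42.8 kcal/mol reaction energy in electronic energy between the separate, relaxed molecules of the two sides at ωB97M-V/def2-TZVP//B3LYP-D3(BJ)/def2-SVP in the gas phase.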